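`[CH2:2]=[CH:1][O-:9].Cl[C:3]1=[CH:5]CCC[C:6]1=[O:7]`

The question is what the group on C3 does to the barrier when the anion `[CH2:2]=[CH:1][O-:9]` adds through its carbon end C2 to C5 of the ring ketone. The two ketones are `[O:7]=[C:6]1CCC[CH:5]=[C:3]1Cl`, the chloro member, and `C[C:3]1=[CH:5]CCC[C:6]1=[O:7]`, the methyl member. Each has a six-membered carbon ring with a carbonyl group and one ring double bond. In both, C6 is the carbonyl carbon bearing O7, C3 stands beside it, and C3 is double-bonded to C5, which carries a hydrogen. The new bond is C2-C5, joining the methylene end of the anion to the ring. In the drawn structures C5-C3 drops to a single bond, C3-C6 rises to a double bond and C6-O7 drops to a single bond, while on the anion C1-O9 rises to a double bond and C2-C1 drops to a single bond. The negative charge thus moves from O9 to O7. The varied group stands on C3, an atom that gains no new neighbour, directly beside C5, which gains one.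

From the structures the forecaster reasoned that chlorine would pull electron density out of the alkene and make C5 more electrophilic. It reasoned that chlorine should also stabilise the negative charge forming at C3 and O7. The methyl group was expected to do the opposite, pushing electron density into the double bond and destabilising the anionic character next to it. The forecaster reasoned that a group on C3 would act more weakly than one placed on C5 itself, and that the gap between the barriers would be attenuated accordingly. The forecaster expected the chloro ketone to have the lower barrier.

What follows is electronic energy at ωB97M-V/def2-TZVP on geometries from B3LYP-D3(BJ)/ma-def2-SVP (with p functions on hydrogen) in a conductor-like polarizable continuum model of dimethyl sulfoxide wherever nothing else is named, with each barrier counted from the separated molecules; the geometries were optimised in that medium too. The blind forecast that the chloro member would have the lower barrier holds: the barrier in electronic energy above the separated molecules at ωB97M-V/def2-TZVP//B3LYP-D3(BJ)/ma-def2-SVP (with p functions on hydrogen) in a conductor-like polarizable continuum model of dimethyl sulfoxide for the chloro member, 5.4 kcal/mol, is lower than that for the methyl member, 11.8 kcal/mol. In the calculation, the barrier in electronic energy above the separated molecules at ωB97M-V/def2-TZVP//B3LYP-D3(BJ)/ma-def2-SVP (with p functions on hydrogen) in a conductor-like polarizable continuum model of dimethyl sulfoxide of the chloro member lies 6.4 kcal/mol below that of the methyl member. As for the size of the gap, the blind forecast of 3.0 kcal/mol for the gap by which the chloro member would lie below the other, both barriers taken in electronic energy above the separated molecules at ωB97M-V/def2-TZVP//B3LYP-D3(BJ)/ma-def2-SVP (with p functions on hydrogen) in a conductor-like polarizable continuum model of dimethyl sulfoxide, came out 3.4 kcal/mol too small. The calculation adds that the barrier in electronic energy above the separated molecules at B3LYP-D3(BJ)/ma-def2-SVP (with p functions on hydrogen) in a conductor-like polarizable continuum model of dimethyl sulfoxide for the methyl member, 6.7 kcal/mol, is higher than that for the chloro member, 0.1 kcal/mol.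

Now the transition states. The varied group stands beside C5. The bond to ask about at each transition state is C2-C5, the one that forms on the neighbouring atom. In the optimised structures, C2-C5 at the transition state of the chloro member, 2.30 Å, is longer than that bond at the transition state of the methyl member, 2.14 Å. For how far the bonds have changed, by bond order is meant the Wiberg bond order in the IAO basis, at B3LYP-D3(BJ)/ma-def2-SVP (with p functions on hydrogen). For the place of each saddle point on the path, the transition state of the chloro member is early, and the transition state of the methyl member is central. The step ends in the enolates `[O:9]=[CH:1][CH2:2][C@H:5]1CCC[C:6]([O-:7])=[C:3]1Cl` and `C[C:3]1=[C:6]([O-:7])CCC[C@H:5]1[CH2:2][CH:1]=[O:9]`, each with its charge on O7. Computed from end to end, the reaction energy in electronic energy between the separate, relaxed molecules of the two sides at ωB97M-V/def2-TZVP//B3LYP-D3(BJ)/ma-def2-SVP (with p functions on hydrogen) in a conductor-like polarizable continuum model of dimethyl sulfoxide for the methyl member, -10.9 kcal/mol, is higher than that for the chloro member, -22.3 kcal/mol.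

And the C2-C5 distance at the transition state, how does it go with the barrier?

In this pair the lower barrier in electronic energy above the separated molecules at ωB97M-V/def2-TZVP//B3LYP-D3(BJ)/ma-def2-SVP (with p functions on hydrogen) in a conductor-like polarizable continuum model of dimethyl sulfoxide goes with the longer C2-C5 distance at the transition state.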